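Note to self, the step as drawn: `C1CC1/[CH:3]=[CH:1]/[CH:4]=[CH2:5].NC(=O)[CH:8]=[CH2:6]>>NC(=O)[C@@H:8]1[C@H:3](C2CC2)[CH:1]=[CH:4][CH2:5][CH2:6]1`.

The forecaster's first thought was that the substituents would decide the shape of the transition state. It reasoned that the cyclopropyl group on C3 would act as a donor to the diene, and that C5, the terminus remote from that group, would be the most nucleophilic site. The forecaster reasoned that the amide group on C8 would withdraw electron density, and that the unsubstituted end of the alkene, C6, would be the electrophilic site. C5 attacking C6 should then be the natural pairing, and that contact should be clearly the tighter of the two at the transition state. The forecaster thought that C3-C8 would stay stretched well beyond C5-C6, since it joins two substituted carbons.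

For the barrier, the forecaster judged that an amide on the alkene meeting a donor on the diene would make for a fairly easy step. It also assumed that the small basis set would exaggerate the attraction between the two molecules, and that the electronic barrier would come out lower on that account. The forecaster concluded that the transition state should lie early, with both forming bonds still long and the reorganisation of the diene only partly complete.

Now the structures themselves. The step drawn here, read from left to right, is a Diels-Alder reaction. Partner A is `[CH2:5]=[CH:4]/[CH:1]=[CH:3]/C1CC1`, which bears C1, C3, C4 and C5, and partner B is `[CH2:6]=[CH:8]C(N)=O`, which bears C6 and C8. C3 and C1 share one drawn double bond and C4 and C5 the other, with a single bond between C1 and C4. C3 carries the cyclopropyl group and C5 is a methylene end. On the other molecule C6 is a methylene end and C8 carries the amide group. C5-C6 and C3-C8 form. C4-C1 rises to a double bond, while C1-C3, C5-C4 and C6-C8 each drop to a single bond. The product ring has six atoms, in the order C8, C3, C1, C4, C5, C6. The transition state on this path is the endo one, with the amide carbonyl group s-cis to the reacting C6-C8 double bond.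

The path runs in one stage. Geometry comes next, and the optimised saddle point has C5-C6 at 2.08 Å at the transition state. The forecast of 2.10 Å for C5-C6 proved 0.02 Å too long, which counts as a hit. For scale, the path ends with C5-C6 at 1.54 Å at the product end of the path. The second new bond stands at the saddle point as C3-C8 at 2.47 Å at the transition state. The forecast of 2.60 Å for C3-C8 proved 0.13 Å too long, which counts as a hit. Its closed form comes in with C3-C8 at 1.57 Å at the product end of the path.

On to the bonding: bond orders are Wiberg bond orders in the IAO basis and charges are IAO charges, at B3LYP-D3(BJ)/def2-SVP. The calculation has a bond order of 0.46 for C5-C6 at the transition state and a bond order of 0.25 for C3-C8. C5-C6 stands at 45% of its change in bond order, and C3-C8 stands at 26% of its change in bond order. The two forming bonds have made 36% of their change in bond order on average. Within partner A the saddle point shows a bond order of 1.38 for C4-C1, a bond order of 1.45 for C5-C4 and a bond order of 1.50 for C1-C3. The old double bond of partner B comes with a bond order of 1.46 for C6-C8. As to where the saddle point lies along the path, the blind forecast that the transition state would be early holds: the transition state is early.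

Charge passes between the two molecules as well: partner A has given up 0.10 e of charge at the transition state, and partner B has taken up 0.10 e of charge at the transition state.

Now the energies. Unless something else is named, barriers are counted from the separated molecules and given in electronic energy, in the gas phase, at PBE0-D3(BJ)/def2-SVP//B3LYP-D3(BJ)/def2-SVP. Over the whole step the calculation has a reaction energy of -53.0 kcal/mol at PBE0-D3(BJ)/def2-SVP//B3LYP-D3(BJ)/def2-SVP in the gas phase, in electronic energy, between the separate, relaxed molecules of the two sides. At the saddle point, partner A carries an electronic distortion energy of partner A of 18.9 kcal/mol at B3LYP-D3(BJ)/def2-SVP in the gas phase. Partner B carries an electronic distortion energy of partner B of 9.9 kcal/mol at B3LYP-D3(BJ)/def2-SVP in the gas phase. Against these stands an electronic interaction energy of -19.4 kcal/mol between the two distorted partners at the transition state at B3LYP-D3(BJ)/def2-SVP in the gas phase. One figure for the climb is a 9.3 kcal/mol barrier at B3LYP-D3(BJ)/def2-SVP in the gas phase, in electronic energy, above the separated molecules. The other figure for the climb is a 7.6 kcal/mol barrier at PBE0-D3(BJ)/def2-SVP//B3LYP-D3(BJ)/def2-SVP in the gas phase, in electronic energy, above the separated molecules. The blind forecast of 14.0 kcal/mol for the barrier in electronic energy above the separated molecules at PBE0-D3(BJ)/def2-SVP//B3LYP-D3(BJ)/def2-SVP in the gas phase proved 6.4 kcal/mol too high. With the geometries unchanged, a better level, ωB97M-V/def2-TZVP, gives this step a barrier of 16.3 kcal/mol and a reaction energy of -44.0 kcal/mol.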